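The reaction as drawn is `[CH:2]#[N+:8][O-:5].C[C:3](c1ncco1)=[O:9]>>C[C@:3]1(c2ncco2)[O:5][N:8]=[CH:2][O:9]1`: at one reacting carbon, C2, sits a lone hydrogen; at the other, C3, sit a methyl group and an oxazole ring. The step drawn here, read from left to right, is a 1,3-dipolar cycloaddition of a nitrile oxide to a carbonyl group. C2 is the end of the chain C2, N8, O5, which has a positive formal charge on N8 and a negative one on O5. C3 is the ketone carbon, double-bonded to O9, and the oxazole ring is joined to it through the ring carbon lying between the ring nitrogen and the ring oxygen. Two bonds form: C2-O9 joins the nitrile oxide carbon to the ketone oxygen, and O5-C3 joins the nitrile oxide oxygen to the ketone carbon. The C2-N8 triple bond becomes the double bond of the product, and O9-C3 drops to a single bond. The product is a five-membered ring of C3, O5, N8, C2 and O9, and it carries no formal charge. C3 bears two ring oxygens, the methyl group and the oxazole ring, and is drawn with a defined configuration. Every barrier here is an electronic energy at B3LYP-D3(BJ)/def2-SVP; the zero of every barrier is the separated molecules; the structures are the gas-phase ones throughout, and a solvent model is laid on them in single-point calculations. For this step the calculation gives a barrier of 12.6 kcal/mol in the gas phase and of 14.1 kcal/mol in a conductor-like polarizable continuum model of toluene; that makes a shift of +1.5 kcal/mol. Across the 72 steps counted in this class, the same change of medium shifts the barrier by +1.5 kcal/mol in the median, and by +1.2 kcal/mol to +1.9 kcal/mol in eight of ten; this step is one of the counted; it lies within that span. Should a further step of the class come up, the estimate of the barrier in the conductor-like model of toluene is the value in the gas phase plus 1.5 kcal/mol, plus or minus 0.4 kcal/mol, the farthest that the span runs from its median; the margin speaks of the shift alone and leaves open whether the continuum model is right. Put to this step, the rule gives 12.6 kcal/mol plus 1.5 kcal/mol, or 14.1 kcal/mol: to the tenth the barrier computed in the conductor-like model of toluene; the barrier in the gas phase, left as it is, lies 1.5 kcal/mol from the value computed in the conductor-like model of toluene.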